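Two bonds to make in `CC(C)(C)[C:6]#[N+:3][N-:4]C.FC(F)[C:8]#[CH:9]>>CC(C)(C)[c:6]1[n:3][n:4](C)[cH:9][c:8]1C(F)F`: C6-C8 and N4-C9. Nothing is drawn as breaking. I read the atoms off one at a time. C6 carries the tert-butyl group and is triply bonded to N3. N3 sits between C6 and N4 and takes no new bond. N4 carries the methyl group. In the partner, `[CH:9]#[C:8]C(F)F`, C8 carries the difluoromethyl group, C9 carries a hydrogen, and C8-C9 is a triple bond. C8 bonds to C6 and C9 bonds to N4, so the partner bridges the two ends of the chain. The product, `C[n:4]1[cH:9][c:8](C(F)F)[c:6](C(C)(C)C)[n:3]1`, has a ring of five atoms: C6, N3, N4, C9 and C8.

Now the one change. The second member is `C[N-:4][N+:3]#[C:6]C(F)(F)F.FC(F)[C:8]#[CH:9]>>C[n:4]1[n:3][c:6](C(F)(F)F)[c:8](C(F)F)[cH:9]1`. Its group on C6 is trifluoromethyl, and everything else stays as drawn. The change sits directly on C6, an atom that gains a bond. N4, the atom at the other new bond, lies two bonds from C6.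

I have three questions. What does this one group do to the barrier? What happens at C6, C8 and N4 at each transition state? How evenly do the two new bonds come in?

Barrier comes first. Unless something else is named, an energy here is an electronic energy at ωB97M-V/def2-TZVP on geometries from B3LYP-D3(BJ)/def2-SVP in the gas phase and a barrier is counted from the separated molecules. From the trifluoromethyl member to the tert-butyl member the barrier in electronic energy above the separated molecules at ωB97M-V/def2-TZVP//B3LYP-D3(BJ)/def2-SVP in the gas phase goes down by 3.5 kcal/mol, from 5.7 kcal/mol to 2.2 kcal/mol. I set the second pair of barriers beside it: the barrier in electronic energy above the separated molecules at B3LYP-D3(BJ)/def2-SVP in the gas phase for the trifluoromethyl member, 1.4 kcal/mol, is higher than that for the tert-butyl member, -2.2 kcal/mol.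

Now I look at the transition states. The bond orders are of Wiberg's kind, in the IAO basis and the charges are IAO charges, at B3LYP-D3(BJ)/def2-SVP. I start with C6-C8, the bond on the changed atom. Does it run ahead of N4-C9 in either member? At the transition state of the trifluoromethyl member, C6-C8 and N4-C9 are about equally far along. Turning to the other member, at the transition state of the tert-butyl member, N4-C9 and C6-C8 are about equally far along. Where on the path do the two members stand? The transition state is early in both members. I hold both members side by side. The two members are about the same in the mean share of their change in bond order that the two forming bonds have made and the charge on C9, all at the transition state. How evenly do the bonds change? The synchronicity at the transition state of the tert-butyl member, 0.91, is smaller than that at the transition state of the trifluoromethyl member, 0.97.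

Next I go through the atoms. C6 holds the group, so I begin there. The charge on C6 at the transition state of the trifluoromethyl member, -0.07 e, is more negative than that at the transition state of the tert-butyl member, 0.00 e. C8 is the atom joining it: the charge on C8 at the transition state of the trifluoromethyl member, -0.08 e, is more positive than that at the transition state of the tert-butyl member, -0.12 e.

Where does each member end up? The reaction energy in electronic energy between the separate, relaxed molecules of the two sides at ωB97M-V/def2-TZVP//B3LYP-D3(BJ)/def2-SVP in the gas phase for the trifluoromethyl member, -122.5 kcal/mol, is lower than that for the tert-butyl member, -118.5 kcal/mol.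

One atom remains, at the other new bond. The charge on N4 at the transition state of the trifluoromethyl member, -0.16 e, is more positive than that at the transition state of the tert-butyl member, -0.20 e. Does the charge on N4 go along with the barrier here?

In this pair the lower barrier in electronic energy above the separated molecules at ωB97M-V/def2-TZVP//B3LYP-D3(BJ)/def2-SVP in the gas phase goes with the more negative charge on N4 at the transition state.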